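`COC(=O)[C:6]#[N+:2][N-:3]C.FC[C:9]#[CH:8]`

On the drawing, C6 carries the ester group and N3 carries a methyl group, with N2 between them: `COC(=O)[C:6]#[N+:2][N-:3]C.FC[C:9]#[CH:8]>>COC(=O)[c:6]1[n:2][n:3](C)[c:9](CF)[cH:8]1`. On the other molecule, C8 is the terminal carbon with its hydrogen, and C9 carries the fluoromethyl group. As drawn, from left to right, this step is a 1,3-dipolar cycloaddition of a nitrile imine to an alkyne. Two new bonds form, C6-C8 and N3-C9. The product has a ring of five atoms, and the ester group, the methyl group and the fluoromethyl group all stay on it.

How hard should this be, from the structures alone? The forecaster reasoned that the ester group on C6 should lower the dipole's energy levels. It thought the fluoromethyl group on C9 would deactivate the alkyne weakly. It judged that the dipole should have a low distortion cost. As for the driving force, the forecaster argued that two pi bonds would be traded for two strong new bonds. It reasoned that the product ring should bring extra stabilisation.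

Now the height of the saddle point. What follows is electronic energy at ωB97M-V/def2-TZVP on geometries from B3LYP-D3(BJ)/def2-SVP in the gas phase, with each barrier counted from the separated molecules, wherever nothing else is named. The calculation gives a barrier of 5.8 kcal/mol in electronic energy above the separated molecules at ωB97M-V/def2-TZVP//B3LYP-D3(BJ)/def2-SVP in the gas phase. The blind forecast of 12.0 kcal/mol for the barrier in electronic energy above the separated molecules at ωB97M-V/def2-TZVP//B3LYP-D3(BJ)/def2-SVP in the gas phase turned out 6.2 kcal/mol too high.

Next I go up the ladder of energies, one kind at a time. Zero-point energy is the first stop, with a barrier of 6.5 kcal/mol in electronic energy with zero-point energy above the separated molecules at ωB97M-V/def2-TZVP//B3LYP-D3(BJ)/def2-SVP in the gas phase. Going from electronic energy to electronic energy with zero-point energy at B3LYP-D3(BJ)/def2-SVP in the gas phase moves the barrier, counted from the separated molecules, by 0.7 kcal/mol: the two values count as about the same.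

The enthalpy of activation is the heat content of the saddle point minus that of the starting molecules, with zero-point and thermal energy counted in at constant pressure. Here the step has a barrier of 6.2 kcal/mol in enthalpy above the separated molecules at ωB97M-V/def2-TZVP//B3LYP-D3(BJ)/def2-SVP in the gas phase. Going from electronic energy to enthalpy at B3LYP-D3(BJ)/def2-SVP in the gas phase moves the barrier, counted from the separated molecules, by 0.4 kcal/mol: the two values count as about the same.

Free energy comes next, and the step shows a barrier of 18.8 kcal/mol in free energy (harmonic, 1 atm) above the separated molecules at ωB97M-V/def2-TZVP//B3LYP-D3(BJ)/def2-SVP in the gas phase. Going from electronic energy to free energy (harmonic, 1 atm) at B3LYP-D3(BJ)/def2-SVP in the gas phase raises the barrier, counted from the separated molecules, by 13.0 kcal/mol. Treating the low modes differently leads to a barrier of 19.2 kcal/mol in free energy (low modes after Grimme, 1 atm) above the separated molecules at ωB97M-V/def2-TZVP//B3LYP-D3(BJ)/def2-SVP in the gas phase. A change of standard state brings a barrier of 16.9 kcal/mol in free energy (harmonic, 1 M) above the separated molecules at ωB97M-V/def2-TZVP//B3LYP-D3(BJ)/def2-SVP in the gas phase. Both changes at once give a barrier of 17.3 kcal/mol in free energy (low modes after Grimme, 1 M) above the separated molecules at ωB97M-V/def2-TZVP//B3LYP-D3(BJ)/def2-SVP in the gas phase.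

Where does the count start? Up to here every barrier began at the separated molecules. The two partners also form a complex at the reactant end of the path, and that minimum is a starting point of its own. From there the step has a barrier of 9.8 kcal/mol in electronic energy above the complex of the two partners at ωB97M-V/def2-TZVP//B3LYP-D3(BJ)/def2-SVP in the gas phase. On the same footing, free energy comes out as a barrier of 12.4 kcal/mol in free energy (harmonic, 1 M) above the complex of the two partners at ωB97M-V/def2-TZVP//B3LYP-D3(BJ)/def2-SVP in the gas phase.

Last, where the step leads. The path has a reaction energy that comes to -111.2 kcal/mol in electronic energy between the minima at the two ends of the path at ωB97M-V/def2-TZVP//B3LYP-D3(BJ)/def2-SVP in the gas phase. The geometry level has a reaction energy that comes to -107.4 kcal/mol in electronic energy between the minima at the two ends of the path at B3LYP-D3(BJ)/def2-SVP in the gas phase. The step has a reaction energy that comes to -118.2 kcal/mol in electronic energy between the separate, relaxed molecules of the two sides at ωB97M-V/def2-TZVP//B3LYP-D3(BJ)/def2-SVP in the gas phase. The blind forecast of -78.0 kcal/mol for the reaction energy in electronic energy between the separate, relaxed molecules of the two sides at ωB97M-V/def2-TZVP//B3LYP-D3(BJ)/def2-SVP in the gas phase turned out 40.2 kcal/mol too high.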